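Notes to self on this sulfine step. Two bonds to make in `C[C:4](C)=[S+:3][O-:9].FC(F)(F)[C:6]1=[CH:8]CCC1>>C[C:4]1(C)[S:3][O:9][C@:6]2(C(F)(F)F)CCC[C@H:8]12`: C4-C8 and O9-C6, and none to break. As drawn, from left to right, this step is a 1,3-dipolar cycloaddition of a sulfine (a thiocarbonyl oxide) to an alkene. The ring that holds the reacting double bond sits under the dipole's middle atom, and the group on that ring's reacting carbon points away from that atom. The sulfine is small: C4 carries two methyl groups and a double bond to S3, and S3, with a formal plus charge, holds O9, with a formal minus charge. The alkene partner is a cyclopentene. Its double bond runs between C6 and C8; C6 carries the trifluoromethyl group, C8 carries one hydrogen, and the other three ring atoms are methylene groups. C4-S3 drops to a single bond, and C6-C8 drops to a single bond. The new five-membered ring of the product runs C4, S3, O9, C6, C8 and shares the C6-C8 bond with the carbon ring. The product drawing has no formal charges. In the product, C4 holds two methyl groups, S3 and C8. C6 holds O9, the trifluoromethyl group, C8 and a ring methylene. C8 holds C4, C6, a ring methylene and its hydrogen. C6 and C8 are stereocentres in the product. Every barrier is taken from the separated molecules; no structure was relaxed in a solvent model: each such model acts on the gas-phase geometries as they are; barriers are told in electronic energy, at B3LYP-D3(BJ)/def2-SVP. This step has a barrier of 10.9 kcal/mol in the gas phase and one of 13.1 kcal/mol in a conductor-like polarizable continuum model of acetonitrile, and the shift is +2.2 kcal/mol. In the class as counted, 492 steps, a median shift of +2.5 kcal/mol is found, and a span of +1.2 kcal/mol to +3.6 kcal/mol for eight of ten; this step is not one of the counted; it lies within that span. As for a further step of this class, to get the barrier in the conductor-like model of acetonitrile, add 2.5 kcal/mol to the one in the gas phase, plus or minus 1.3 kcal/mol, the span's greatest distance from the median; such a margin leaves the continuum model's own error aside; more than half of the median shift is margin here (1.3 kcal/mol of 2.5 kcal/mol): the direction carries to a further step, the size much less so. With this step's own numbers the rule reads 10.9 kcal/mol plus 2.5 kcal/mol, or 13.4 kcal/mol, beside 13.1 kcal/mol computed in the conductor-like model of acetonitrile; the two lie 0.3 kcal/mol apart, inside the margin; without the 2.5 kcal/mol of the rule the gap is 2.2 kcal/mol. The def2-SVP basis is too small for the bonds of oxidised sulfur. On the same geometries the more reliable ωB97M-V/def2-TZVP gives this step a gas-phase barrier of 23.1 kcal/mol.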